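Let us take one fragmentation and ask what could be said about it before any number existed. The forecaster saw the drawn structures, the list of bonds that change, and the question put to it. It saw no energy, no length and no geometry of the saddle point. Keep that position in mind as you look at the reaction yourself.

Here is the step: `C/[N:5]=[N:8]/[C:3](=O)[CH:2](C)[CH3:4]>>C[CH:2]=[CH2:4].C[NH:5][N:8]=[C:3]=O`. The reactant `C/[N:5]=[N:8]/[C:3](=O)[CH:2](C)[CH3:4]` carries an azo group on one side of a carbonyl carbon and an isopropyl group on the other. What has to happen? H4 leaves the methyl carbon C4 and ends up on the nitrogen N5. In bond terms, C4-H4 breaks and N5-H4 forms. C2-C3 breaks as well, and that splits the molecule into two pieces, `[CH2:4]=[CH:2]C` and `C[NH:5][N:8]=[C:3]=O`. In the drawings C2-C4 rises to a double bond, C3-N8 rises to a double bond, and N8-N5 drops to a single bond. Count the reacting atoms round: H4, C4, C2, C3, N8, N5. That makes a ring of six atoms at the transition state.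

How did the forecaster reason from there? The forecaster pictured a retro-ene fragmentation through that ring. It reasoned that an azo nitrogen should take up a hydrogen more readily than a carbon end would. The forecaster thought that the alkene and the isocyanate fragment would both be stable enough to ease the departure. Against this, the forecaster held that an ordinary carbon-carbon single bond and an unactivated primary hydrogen would still demand an investment of energy. On balance it expected a barrier somewhat below what an all-carbon retro-ene would need. For the hydrogen, the forecaster expected a position about midway in flight, with equal distances guessed to C4 and to N5. For the transition state as a whole, the guess was that it would be central.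

Now the calculation. Where is the hydrogen at the saddle point? Start from the two ends, where the calculation gives C4-H4 measuring 1.10 Å at the reactant end of the path and N5-H4 measuring 1.02 Å at the product end of the path. At the saddle point it finds lengths of 1.15 Å for N5-H4 and 1.49 Å for C4-H4 and 1.82 Å for C2-C3 at the transition state. For reference, the carbon-carbon bond starts with C2-C3 measuring 1.52 Å at the reactant end of the path. The saddle point has a single imaginary frequency of 666i cm-1, and in that motion C4-H4 makes up 62% of the stretching of the three forming and breaking bonds in the imaginary mode.

Lengths are one way to follow a bond. How far has each bond changed electronically? One convention is needed for that: the charges are IAO charges and the bond orders are of Wiberg's kind, in the IAO basis, at B3LYP-D3(BJ)/def2-SVP. By this count, N5-H4 has covered 70% of the way to its product bond order at the transition state, and C4-H4 has covered 71% of the way to its product bond order. For the carbon-carbon bond, C2-C3 has covered 40% of the way to its product bond order. Over the whole set, the three forming and breaking bonds have made 60% of their change in bond order on average. As for the course of the path, the path has a single stage.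

How high is the climb? Again a convention comes before the number: barriers are counted from the minimum at the reactant end of the path; unless something else is named they are given in electronic energy, in the gas phase, at ωB97M-V/def2-TZVP//B3LYP-D3(BJ)/def2-SVP. The calculation gives a 53.4 kcal/mol barrier in electronic energy above the minimum at the reactant end of the path at ωB97M-V/def2-TZVP//B3LYP-D3(BJ)/def2-SVP in the gas phase. Across the whole step it gives a reaction energy of 18.1 kcal/mol in electronic energy between the minima at the two ends of the path at ωB97M-V/def2-TZVP//B3LYP-D3(BJ)/def2-SVP in the gas phase.

That leaves the guesses, which you can take one by one. On the height of the climb, the blind forecast of 33.0 kcal/mol for the barrier in electronic energy above the minimum at the reactant end of the path at ωB97M-V/def2-TZVP//B3LYP-D3(BJ)/def2-SVP in the gas phase came out 20.4 kcal/mol too low. On the bond that forms to nitrogen, the blind forecast of 1.35 Å for N5-H4 at the transition state came out 0.20 Å too long. On the bond that breaks at the methyl carbon, the forecast of 1.35 Å for C4-H4 came out 0.14 Å too short, which counts as a hit. On the place of the saddle point along the path, the blind forecast that the transition state would be central does not hold: the transition state is late.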